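The forecaster thought at once of a four-electron ring closure: an open diene whose two ends would bond to give a four-membered ring. Let us put the structures on the board and follow that thought. The reactant is `C[C:3](=[CH2:2])/[C:1](C)=[C:9](\N)O`, the product is `C[C:3]1=[C:1](C)[C@:9](N)(O)[CH2:2]1`. C9 carries an amino group and a hydroxy group, C1 and C3 each carry a methyl group, and C2 is a plain methylene end. Reading the drawings, C9-C2 forms, C9-C1 drops to a single bond, C1-C3 rises to a double bond, and C3-C2 drops to a single bond. The four reacting atoms make up the ring of the transition state.

Now the reasoning from the structures alone. The forecaster reasoned that the ring would be less stable than the open diene, and that the transition state should therefore lie toward the product side. It reasoned that the lone pairs on the two groups at C9 would conjugate with the diene, and that this conjugation would be given up once C9 becomes saturated. To the forecaster that loss should push the product up against the reactant, and the forward barrier should go up with it. It thought that one of the two groups on C9 would have to turn inward during the closure, which it expected to cost further energy at the saddle point. The forecaster judged the two methyl groups to be spectators whose effects should cancel. For the new bond the forecaster pictured the parent closure as a guide and expected a similar distance.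

We turn to the calculation, geometry to begin with. As for the course of the reaction, the path has a single stage. The saddle point has a single imaginary frequency of 459i cm-1, and the calculation gives C9-C2 at 2.21 Å at the transition state. At the other end we find C9-C2 at 1.57 Å at the product end of the path.

How far has the electronic reorganisation gone at that point? A word on definitions: bond orders are Wiberg bond orders in the IAO basis and charges are IAO charges, at B3LYP-D3(BJ)/def2-SVP. Around the ring the calculation gives a bond order of 0.48 for C9-C2 at the transition state, a bond order of 1.22 for C9-C1 and a bond order of 1.52 for C1-C3. The fourth side shows a bond order of 1.33 for C3-C2. On the new bond itself, C9-C2 stands at 48% of its change in bond order. The two termini are worth a look as well. The calculation gives C9 with a charge of 0.30 e at the reactant end of the path and C2 with a charge of -0.35 e. At the saddle point it gives C9 with a charge of 0.32 e at the transition state and C2 with a charge of -0.37 e.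

Now we need energies, and the convention goes on the board: energies are given in electronic energy at ωB97M-V/def2-TZVP//B3LYP-D3(BJ)/def2-SVP in the gas phase, unless something else is named, and a barrier is counted from the minimum at the reactant end of the path. The calculation gives a reaction energy of 4.9 kcal/mol in electronic energy between the minima at the two ends of the path at ωB97M-V/def2-TZVP//B3LYP-D3(BJ)/def2-SVP in the gas phase. How high is the climb, and how does it depend on the functional? Across the three levels, the same saddle point gives a barrier in electronic energy above the minimum at the reactant end of the path in the gas phase of 41.7 kcal/mol at B3LYP-D3(BJ)/def2-SVP, 44.8 kcal/mol at M06-2X/def2-TZVP and 42.7 kcal/mol at ωB97M-V/def2-TZVP.

That leaves the three items to go through one by one. On the length of the new bond: the blind forecast of 2.15 Å for C9-C2 at the transition state came out 0.06 Å too short, which counts as a hit. On the position of the saddle point along the path: the blind forecast that the transition state would be late does not hold: the transition state is central. On the barrier: the blind forecast of 44.0 kcal/mol for the barrier in electronic energy above the minimum at the reactant end of the path at ωB97M-V/def2-TZVP//B3LYP-D3(BJ)/def2-SVP in the gas phase came out 1.3 kcal/mol too high, which counts as a hit.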